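The bonds to be made and broken are given by the drawing `C[C:7](C)=[N+:5](C(F)(F)F)[BH3-:9]>>C[CH:7](C)[N:5](C(F)(F)F)[BH2:9]`: H9-C7 forms and B9-H9 breaks. The step drawn here, read from left to right, is a hydride shift from boron to carbon in the Lewis adduct of a borane and an imine. The step starts from the Lewis adduct of the borane and the imine, and the B-N bond stays; the saddle point and the path are computed here for that adduct alone, in the gas phase. The reactant is one molecule with formal charges on two bonded atoms: N5 bears a positive charge and B9 a negative one. B9 carries three hydrogens, H9 among them. N5 is joined to B9, to the carbon of a trifluoromethyl group and, by a double bond, to C7. C7 carries two methyl groups. The product is also one molecule, drawn with no formal charges. Its C7 carries the former H9 and the two methyl groups, and these make up an isopropyl group on N5. C7-N5 drops to a single bond, and N5 has three single bonds in all. B9 carries two hydrogens and has three bonds. One set of geometries, optimised at B3LYP-D3(BJ)/def2-SVP, serves both levels; reaction energies are differences between the reactant and the product, each at its lowest located minimum; electronic energies in the gas phase are used throughout. At B3LYP-D3(BJ)/def2-SVP this step's reaction energy is -34.0 kcal/mol; at B3LYP-D3(BJ)/def2-TZVP it is -33.1 kcal/mol, a shift of +0.9 kcal/mol. Within the class, over 90 counted steps, shifts run from +0.9 kcal/mol to +1.6 kcal/mol in eight cases of ten, with a median of +1.3 kcal/mol; this step is among those counted and lies at the lower end of that span. As to a further step of the class, add 1.3 kcal/mol to its reaction energy at B3LYP-D3(BJ)/def2-SVP to estimate the one at B3LYP-D3(BJ)/def2-TZVP, give or take 0.4 kcal/mol, that span's farthest reach from its median; it is the shift's spread that the margin measures: how near either level comes to the true value is another matter. This step by the rule: -34.0 kcal/mol plus 1.3 kcal/mol comes to -32.7 kcal/mol; at B3LYP-D3(BJ)/def2-TZVP the calculation gives -33.1 kcal/mol, a gap of 0.4 kcal/mol, inside the margin.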